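`C[N+:7](=[CH2:2])[CH2-:6].C[C:9]#[C:5]CC#N>>C[N:7]1[CH2:2][C:9](C)=[C:5](CC#N)[CH2:6]1`

`C/[N+:7]([CH2-:6])=[CH:2]/[C:4](C)=[O:3].C[C:9]#[C:5]CC#N>>C[N:7]1[CH2:6][C:5](CC#N)=[C:9](C)[C@H:2]1[C:4](C)=[O:3]`

Taken from left to right as drawn, each of the two reactions is a 1,3-dipolar cycloaddition of an azomethine ylide to an alkyne.

One change between the two: the acetyl member has an acetyl group on C2 where the hydrogen member has a hydrogen. The left-hand side of each reaction holds two molecules: the ylide, with a methyl group on N7 and with C2 and C6 as its ends, and the alkyne, with a methyl group on C9 and a cyanomethyl group on C5. The right-hand side is one molecule, built on a ring of five atoms: N7, C2, C9, C5, C6. Bonds, the same for both members: C2-C9 and C6-C5 are the two new ones. C2-N7 drops to a single bond. C9-C5, a triple bond on the left, is a double bond on the right. The formal charges on N7 and C6 are gone, and no pair of atoms bonded on the left stands apart on the right. The acetyl group is joined to C2 through its carbon C4, which carries O3 and a methyl group, so it sits on an atom whose bonds change. That is true on both sides: on the left C2 is the ylide end double-bonded to N7, on the right a ring carbon between N7 and C9.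

One definition serves both members: right-hand side less left-hand side, taken between the separate, relaxed molecules of the two sides; the same structures, optimised at B3LYP-D3(BJ)/def2-SVP, are used for both kinds of energy, and the harmonic frequencies come from that level; lower means more negative or less positive, and a lower member is named only where the two differ by more than 1.0 kcal/mol; the level B3LYP-D3(BJ)/def2-SVP and the gas phase are common to the four reaction energies; the zero-point-corrected energy of a molecule is its electronic energy together with what its harmonic vibrations hold at absolute zero.

Taken in electronic energy, the reaction energy is -86.5 kcal/mol in the hydrogen member's case and -69.4 kcal/mol in the acetyl member's; the two differ by 17.1 kcal/mol, with the hydrogen member the lower.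

The reaction energies in the zero-point-corrected energy are -81.1 kcal/mol (the hydrogen member) and -65.6 kcal/mol (the acetyl member): a difference of 15.5 kcal/mol, and the hydrogen member lies lower.

Run the acetyl member's reaction forwards and the hydrogen member's backwards, on paper: the energy of that exchange is the acetyl member's reaction energy less the hydrogen member's.

On going from electronic energy to the zero-point-corrected energy the reaction energy of the hydrogen member shifts by +5.4 kcal/mol, the one of the acetyl member by +3.8 kcal/mol; the difference was +17.1 kcal/mol and becomes +15.5 kcal/mol: a change of 1.6 kcal/mol.

In this class, where 876 pairs of 582 reactions are counted, one reaction energy shifts by 4.7 kcal/mol and a pair's difference by 0.3 kcal/mol (median sizes); in eight pairs out of ten the difference changes by 0.7 kcal/mol at most; ranking is possible in electronic energy for 763 pairs: in the zero-point-corrected energy the ranking comes out the same in 748, opposite in none, too close to call in 15; this pair is one of the pairs counted for the class.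

Given a further pair from this class, take the difference in the zero-point-corrected energy to be its value in electronic energy: within 0.7 kcal/mol of that value eight times out of ten; the lower member stays the lower in 748 of 763 pairs that can be ranked; for a single reaction energy the median shift is 4.7 kcal/mol: at least twice a difference's 0.3 kcal/mol; agreement between the two settings is counted; the accuracy of the harmonic treatment is a separate matter.

In this pair the difference changes by 1.6 kcal/mol, outside the rule's 0.7 kcal/mol; the ranking is the same both times: the hydrogen member lies lower in electronic energy and in the zero-point-corrected energy.

How often such an estimate holds was counted on some computed cases of the class; for further cases it may hold less often.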